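The forecaster thought first of the five-membered sulfur ring. The step as drawn is `C[C@@H:6]1[CH:2]=[C:5](Br)[CH2:3][S:9]1(=O)=O>>C/[CH:6]=[CH:2]/[C:5](Br)=[CH2:3].O=[S:9]=O`. The step drawn here, read from left to right, is a cheletropic loss of sulfur dioxide from a 3-sulfolene to a diene.

In the structure on the left, S9 carries two oxygens and is bonded to both C6 and C3. Sulfur is the one atom that the two breaking bonds share. C6 bears the methyl group, C5 bears the bromine, and the ring double bond joins C2 to C5. On the right of the arrow stands an open chain of four carbons, with the methyl group and the bromine on the same atoms as before, and beside it the sulfur with its two oxygens. Both C6-S9 and C3-S9 break. C6-C2 rises to a double bond, C5-C3 rises to a double bond, and C2-C5 drops to a single bond.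

The forecaster reasoned that the methyl group on C6 should weaken C6-S9 slightly, through stabilisation of developing radical or allylic character. It expected the more substituted methyl end to carry the longer of the two carbon-sulfur bonds at the transition state. C3-S9 would be stretched as well, but to a lesser degree. Both bonds should lie well beyond their normal length at that point, and neither should yet be severed. For the barrier, the forecaster reasoned that extensive bond breaking would be needed before the stabilisation of the diene could be felt. It argued that the entropy gain of releasing the dioxide should likewise arrive only after that stretching. The forecaster concluded that two bonds stretched but unsevered would place the transition state at the midpoint of the path, central between the two ends.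

How high is the climb? Unless something else is named, an energy here is a free energy (harmonic, 1 M) at ωB97M-V/def2-TZVP on geometries from B3LYP-D3(BJ)/def2-SVP in the gas phase, and a barrier is counted from the minimum at the reactant end of the path. The path has a single stage. The calculation gives a barrier in free energy (harmonic, 1 M) above the minimum at the reactant end of the path at ωB97M-V/def2-TZVP//B3LYP-D3(BJ)/def2-SVP in the gas phase that comes to 29.7 kcal/mol. The blind forecast of 33.0 kcal/mol for the barrier in free energy (harmonic, 1 M) above the minimum at the reactant end of the path at ωB97M-V/def2-TZVP//B3LYP-D3(BJ)/def2-SVP in the gas phase was 3.3 kcal/mol too high. The overall step carries a reaction energy of 7.0 kcal/mol in free energy (harmonic, 1 M) between the minima at the two ends of the path at ωB97M-V/def2-TZVP//B3LYP-D3(BJ)/def2-SVP in the gas phase.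

Now the geometry, beginning with the methyl end of the ring. The optimised structures have C6-S9 at 1.86 Å at the reactant end of the path and C6-S9 at 2.44 Å at the transition state. The forecast of 2.45 Å for C6-S9 was 0.01 Å too long, which counts as a hit. At the methylene end, the same two points of the path have C3-S9 at 1.85 Å at the reactant end of the path and C3-S9 at 2.17 Å at the transition state. The forecast of 2.35 Å for C3-S9 was 0.18 Å too long. Side by side, C6-S9 at the transition state, 2.44 Å, is longer than C3-S9, 2.17 Å.

Lengths give one view of the saddle point; bonding and charge give another. The bond orders are of Wiberg's kind, in the IAO basis and the charges are IAO charges, at B3LYP-D3(BJ)/def2-SVP. On the sulfur atom the calculation has S9 with a charge of 1.90 e at the reactant end of the path and S9 with a charge of 1.52 e at the transition state. At the methyl end stands C6 with a charge of -0.27 e at the reactant end of the path, beside C6 with a charge of -0.12 e at the transition state. At the methylene end stands C3 with a charge of -0.44 e at the reactant end of the path, beside C3 with a charge of -0.37 e at the transition state.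

The bonds to sulfur at the saddle point come with a C6-S9 bond order of 0.28 and a C3-S9 bond order of 0.43. The carbon chain has a C6-C2 bond order of 1.39, a C5-C3 bond order of 1.31 and a C2-C5 bond order of 1.47.

Where along the path does this saddle point lie? C6-S9 has covered 61% of the way to its product bond order, and C3-S9 has covered 44% of the way to its product bond order. The two breaking bonds have made 53% of their change in bond order on average. The blind forecast that the transition state would be central holds: the transition state is central.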